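Start with what you can read off the drawing: `O=C[C:7]([CH:4]=[CH2:6])=[CH2:5].N#Cc1cccc([CH:8]=[O:3])c1>>N#Cc1cccc([C@H:8]2[CH2:6][CH:4]=[C:7](C=O)[CH2:5][O:3]2)c1`. Which groups sit on or near the reacting atoms? C8 is the aldehyde carbon, bonded to O3 and to an aryl ring that carries a cyano group. C5 and C6 are the two methylene ends of the diene, with C4 and C7 between them, and C7 bears a formyl group. Two bonds form, C6-C8 and C5-O3, and a six-membered ring closes. C8-O3 drops to a single bond, C7-C5 and C6-C4 each drop to a single bond, and C4-C7 rises to a double bond. Now swap the formyl group for a bromine and you have the second member: `Br[C:7]([CH:4]=[CH2:6])=[CH2:5].N#Cc1cccc([CH:8]=[O:3])c1>>N#Cc1cccc([C@H:8]2[CH2:6][CH:4]=[C:7](Br)[CH2:5][O:3]2)c1`. C7 forms neither new bond, but it stands right next to C5, which does.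

Suppose you had only these drawings, as the forecaster did. The forecaster reasoned that the cyano group would pull density from the carbonyl and that the diene would supply the electrons. It argued that the richer the diene, the lower the barrier should be. The forecaster thought bromine at C7 would be a mild perturbation, leaving the diene about as nucleophilic as the parent. A formyl group at C7 should drain density from the diene, and the forecaster judged that pairing it with the aldehyde would be an electronic mismatch. The forecaster expected the bromo member to have the lower barrier, and it guessed the size of the gap.

Unless the sentence names something else, read every energy as electronic energy at ωB97M-V/def2-TZVP on geometries from B3LYP-D3(BJ)/def2-SVP in the gas phase and every barrier as measured from the separated molecules. The members are compared by their exo transition states, and the endo ones are left out. On the order of the two barriers, the blind forecast that the bromo member would have the lower barrier does not hold: the barrier in electronic energy above the separated molecules at ωB97M-V/def2-TZVP//B3LYP-D3(BJ)/def2-SVP in the gas phase for the bromo member, 27.3 kcal/mol, is higher than that for the formyl member, 22.6 kcal/mol. The blind forecast of 2.5 kcal/mol for the gap by which the bromo member would lie below the other, both barriers taken in electronic energy above the separated molecules at ωB97M-V/def2-TZVP//B3LYP-D3(BJ)/def2-SVP in the gas phase, came out 7.2 kcal/mol too large. In the calculation, the barrier in electronic energy above the separated molecules at ωB97M-V/def2-TZVP//B3LYP-D3(BJ)/def2-SVP in the gas phase of the formyl member lies 4.7 kcal/mol below that of the bromo member.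

What do you find at each transition state? Charges are IAO charges and bond orders are Wiberg bond orders in the IAO basis, at B3LYP-D3(BJ)/def2-SVP. The varied group stands next to C5, so begin with the bond that closes there, C5-O3, and set it beside C6-C8. For the bromine case, C5-O3 and C6-C8 are about equally far along at the transition state of the bromo member. Across the pair, the two members are about the same in the share of its change in bond order that C6-C8 has made, the share of its change in bond order that C5-O3 has made, the charge on C6, the charge on C8 and the charge on O3, all at the transition state. And C5 itself, the atom beside the change? Here the charge on C5 at the transition state of the bromo member, -0.12 e, is more negative than that at the transition state of the formyl member, -0.09 e. Where on the path do the two saddle points stand? The optimised structures say that the transition state is central in both members.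

Where does the step end? For the two products, the reaction energy in electronic energy between the separate, relaxed molecules of the two sides at ωB97M-V/def2-TZVP//B3LYP-D3(BJ)/def2-SVP in the gas phase for the bromo member, -26.4 kcal/mol, is higher than that for the formyl member, -29.1 kcal/mol. Finally, go back to the functional used for the geometries: the barrier in electronic energy above the separated molecules at B3LYP-D3(BJ)/def2-SVP in the gas phase for the bromo member, 21.9 kcal/mol, is higher than that for the formyl member, 17.2 kcal/mol.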